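The forecaster had before it the drawn structures, the list of bonds that change, and the question asked; it had no geometry, no energy and no bond order from any calculation. The reactant is `C[CH:4]([N:6]=O)[O:1][C:8](N)=O`. In it C4 bears a methyl group, the nitroso nitrogen N6 and the oxygen O1, and O1 is in turn bonded to C8, the carbon of the carbamate group. The products are `C[CH:4]=[O:1]` and `N[C:8](=O)[N:6]=O`. Setting the two sides next to each other, C8-N6 forms, C8-O1 breaks and C4-N6 breaks, and C4-O1 rises to a double bond. The four reacting atoms C4, O1, C8 and N6 make up a ring of four atoms at the transition state.

The forecaster reasoned that a four-centre arrangement of this kind should have poor orbital overlap and should therefore cost much energy. It thought that some features would ease the step: the lone pair on N6 could attack C8, the bond from carbon to a nitroso nitrogen was thought to be weak, and O1 would acquire a strong carbonyl bond. The forecaster argued that other features should work against it. In the forecaster's view the amino group on C8 would donate into the carbamate carbonyl and make C8 a poor electrophile. The forecaster judged that the nitroso product should be a high-energy species, and that the aldehyde carbonyl would not pay for what is given up. From these considerations a high barrier was expected.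

On geometry, the forecaster assumed that the small ring would keep C8 and N6 close, so that the new bond should be largely formed at the saddle point. It reasoned that C8-O1 should be clearly stretched there, as the carbamoyl group would be handed from oxygen to nitrogen. The forecaster concluded that the transition state should look like the products, and it thought of it as late.

Bond orders (Wiberg, IAO basis) and IAO charges are ours, at B3LYP-D3(BJ)/def2-SVP on the geometries of the RGD1 data set. The saddle point and the energies are that set's own: electronic energies at B3LYP-D3/TZVP in the gas phase, each side as the set optimised it, each molecule on its own. The set assigned the saddle point to this reaction with a trained classifier, and it reports no path followed from it at a DFT level.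

The geometry of the ring comes first. For the new bond, the optimised saddle point has C8-N6 measuring 1.84 Å at the transition state; the forecast of 1.75 Å for C8-N6 came out 0.09 Å too short, which counts as a hit. The carbamate bond to oxygen appears with C8-O1 measuring 1.93 Å, and here the forecast of 1.85 Å for C8-O1 came out 0.08 Å too short, which counts as a hit. The third bond of the ring for which a length is available is the one from C4 to the nitroso nitrogen, with C4-N6 measuring 1.57 Å.

The bond orders describe the same picture in another currency. The two bonds at C8 carry a bond order of 0.45 for C8-N6 and a bond order of 0.33 for C8-O1. For the two breaking bonds, the bond order of C4-N6 at the transition state, 0.79, is larger than that of C8-O1, 0.33. The bond that becomes the aldehyde carbonyl shows a bond order of 1.07 for C4-O1 at the transition state.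

The energies can now be placed. The step has a 23.6 kcal/mol reaction energy. The back reaction faces a reverse barrier of 20.8 kcal/mol above the separate products. In the forward direction the calculation finds a barrier above the reactant that comes to 44.5 kcal/mol; the blind forecast of 50.0 kcal/mol for the barrier came out 5.5 kcal/mol too high.

What remains is how far each bond has come at the saddle point. Expressed as shares, C8-O1 stands at 67% of its change in bond order at the transition state, C8-N6 stands at 45% of its change in bond order, and C4-N6 stands at 20% of its change in bond order. On average the three forming and breaking bonds stand at 44% of their change in bond order. As to the position of the saddle point between the two sides, the blind forecast that the transition state would be late does not hold: this is a central transition state.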